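`CCC[C:2]([C-:6](C(F)(F)F)[N+:7](C)=[CH2:5])=[O:4]>>CCC[C:2]1=[C:6](C(F)(F)F)[N:7](C)[CH2:5][O:4]1`

`C[N+:7](=[CH2:5])[C-:6](C(F)(F)F)[C:2](C(F)(F)F)=[O:4]>>C[N:7]1[CH2:5][O:4][C:2](C(F)(F)F)=[C:6]1C(F)(F)F`

As drawn, from left to right, either reaction is a ring closure of an acyl azomethine ylide to a 4-oxazoline.

The propyl member and the trifluoromethyl member share the same working parts. C6 carries a trifluoromethyl group and a formal negative charge. It is bonded to N7, which carries a methyl group and a formal positive charge and is double-bonded to the methylene carbon C5. C6 is also bonded to the carbonyl carbon C2, whose oxygen is O4. Each reactant is therefore an azomethine ylide with an acyl group on C6. In both reactions one new bond forms, C5-O4, and no bond breaks outright as drawn. N7-C5 drops to a single bond, C2-O4 drops to a single bond, and C6-C2 rises to a double bond, which clears both formal charges. The one group that changes is the group on C2: the propyl member has a propyl chain there, and the trifluoromethyl member has a trifluoromethyl group. That group stands directly on a ring atom, one atom away from O4, the oxygen that takes the new bond. Each product is a five-membered ring of one oxygen, one nitrogen and three carbons.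

One set of geometries, from B3LYP-D3(BJ)/def2-SVP, serves both levels; every barrier below is an electronic energy in the gas phase; no lower barrier is named where the two lie within 1.0 kcal/mol; the two barriers have the same kind of zero: the reactant at its lowest located minimum.

At B3LYP-D3(BJ)/def2-SVP the calculation gives 3.5 kcal/mol for the propyl member and 5.9 kcal/mol for the trifluoromethyl member; the propyl member's is the lower by 2.4 kcal/mol.

At ωB97M-V/def2-TZVP, the propyl member has a barrier of 1.3 kcal/mol and the trifluoromethyl member one of 3.3 kcal/mol: the two lie 2.0 kcal/mol apart, and the propyl member has the lower barrier.

Set against B3LYP-D3(BJ)/def2-SVP, ωB97M-V/def2-TZVP moves the propyl member's barrier by -2.2 kcal/mol and the trifluoromethyl member's by -2.6 kcal/mol; with its sign, as the trifluoromethyl member's barrier less the propyl member's, the gap reads +2.4 kcal/mol and then +2.0 kcal/mol: a move of 0.4 kcal/mol.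

Taking the counted pairs of the class together, 30 pairs of 33 reactions, barriers move by 2.2 kcal/mol in the median, gaps by 0.4 kcal/mol, each taken without its sign; in eight of ten pairs the gap moves by 0.6 kcal/mol at most; 16 of the pairs have a gap that is called at B3LYP-D3(BJ)/def2-SVP: at ωB97M-V/def2-TZVP the order is kept in 12 of these, turned round in none and too close to call in 4; this pair is among those counted.

For a further pair of this class, carry the gap over from B3LYP-D3(BJ)/def2-SVP to ωB97M-V/def2-TZVP unchanged and allow 0.6 kcal/mol, which covers eight cases of ten; the barriers themselves move at least twice as far: 2.2 kcal/mol in the median against 0.4 kcal/mol; what is counted is what the change of level does to a pair's gap, not the error of either level.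

With 0.4 kcal/mol, the move of this pair's gap lies within the allowance of 0.6 kcal/mol; and the order stands: the lower barrier is the propyl member's at B3LYP-D3(BJ)/def2-SVP and at ωB97M-V/def2-TZVP.

How often such an estimate holds was counted on some computed cases of the class; for further cases it may hold less often.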